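`CCOC(=O)[C:9]1=[C:4](c2ccccc2)[O:7][C:1](=[O:2])[C:5]1=[O:3]>>CCOC(=O)[C:9]([C:4](c1ccccc1)=[O:7])=[C:5]=[O:3].[C-:1]#[O+:2]`

`CCC(=O)[C:9]1=[C:4](c2ccccc2)[O:7][C:1](=[O:2])[C:5]1=[O:3]>>CCC(=O)[C:9]([C:4](c1ccccc1)=[O:7])=[C:5]=[O:3].[C-:1]#[O+:2]`

Read from left to right, both reactions drawn here are of one class: each is a loss of carbon monoxide from a furan-2,3-dione to an alpha-oxoketene.

The two structures differ in one group, the one on C9: the ethoxycarbonyl member carries an ethoxycarbonyl group there, and the propanoyl member carries a propanoyl group. Each group is attached to C9 through its carbonyl carbon; the ethyl end is bound through an oxygen atom in the ethoxycarbonyl group and directly to the carbonyl carbon in the propanoyl group. Each reactant contains a five-membered ring of four carbon atoms and one oxygen atom. Going round it, C9 is double-bonded to C4, which bears a phenyl group; C4 is bonded to O7, O7 to C1, C1 to C5, and C5 back to C9. C1 carries the exocyclic oxygen O2, and C5 carries the exocyclic oxygen O3. In both members two ring bonds break, O7-C1 and C1-C5, and no bond forms between atoms that were unbonded. C1 and O2 leave as carbon monoxide, with C1-O2 rising to a triple bond. In the remaining chain, O7-C4 rises to a double bond, C9-C4 drops to a single bond, and C5-C9 rises to a double bond. The varied group therefore stands on an atom that keeps its two ring neighbours, directly next to C5, an end of the breaking C1-C5 bond. The second product of each member is a ketene, with C9 bearing the varied group and a benzoyl unit made up of C4, O7 and the phenyl group.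

The barriers are given at B3LYP-D3(BJ)/def2-SVP, in the gas phase, all of them; no structure is optimised anew for the other kind of energy: geometries and harmonic frequencies are those of B3LYP-D3(BJ)/def2-SVP; the two barriers have the same kind of zero: the reactant at its lowest located minimum; a gap is called only where it is larger than 1.0 kcal/mol; zero-point-corrected means that the zero-point energy of the harmonic vibrations is added to the electronic energy.

For the ethoxycarbonyl member the barrier in electronic energy is 31.2 kcal/mol, for the propanoyl member it is 33.6 kcal/mol; between the two lies a gap of 2.4 kcal/mol, the ethoxycarbonyl member being the lower.

In the zero-point-corrected energy one finds a barrier of 28.2 kcal/mol for the ethoxycarbonyl member and of 30.8 kcal/mol for the propanoyl member: the ethoxycarbonyl member has the lower barrier, by 2.6 kcal/mol.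

The ethoxycarbonyl member's barrier moves by -3.0 kcal/mol from electronic energy to the zero-point-corrected energy, the propanoyl member's by -2.8 kcal/mol; with its sign, as the propanoyl member's barrier less the ethoxycarbonyl member's, the gap reads +2.4 kcal/mol and then +2.6 kcal/mol: a move of 0.2 kcal/mol.

Over 345 counted pairs, made of 238 reactions of this class, the sizes of the moves have these medians: 2.8 kcal/mol for a barrier, 0.1 kcal/mol for a gap; for eight of ten gaps the move is 0.2 kcal/mol or less; where the gap is called in electronic energy, in 196 pairs, the order holds in the zero-point-corrected energy in 191, turns in none and is too close to call in 5; the count takes in this pair too.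

When a further pair of the class is taken up, the gap in the zero-point-corrected energy is usually found within 0.2 kcal/mol of the gap in electronic energy; against a gap's 0.1 kcal/mol, a barrier's own median move is 2.8 kcal/mol: twice as much or more; what is counted is what the change of the kind of energy does to a pair's gap, not the error of the harmonic treatment.

This pair's own move of the gap, 0.2 kcal/mol, lies within the 0.2 kcal/mol that covers eight cases of ten; the order of the two holds, with the ethoxycarbonyl member the lower in electronic energy as in the zero-point-corrected energy.

How often such an estimate holds was counted on some computed cases of the class; for further cases it may hold less often.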